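`Clc1cc(cc(Cl)c1-n1c2c(c(n1)SC)c(=O)[nH]c(n2)[C@H](C)[OH:8])Cl.[n+:4]1([C:6](=O)C)ccn(C)c1.O=[C:7]([O-:2])C`

The bonds to be made are O8-C6 and H8-O2, and the bonds to be broken are C6-N4 and O8-H8, in the reaction as drawn: `Clc1cc(cc(Cl)c1-n1c2c(c(n1)SC)c(=O)[nH]c(n2)[C@H](C)[OH:8])Cl.[n+:4]1([C:6](=O)C)ccn(C)c1.O=[C:7]([O-:2])C>>C[C:6]([O:8][C@@H](C)c1nc2c(c(SC)nn2-c2c(Cl)cc(cc2Cl)Cl)c([nH]1)=O)=O.C[C:7](=O)[OH:2].c1n(C)c[n:4]c1`. As drawn, the step is an acyl transfer from an acyl imidazolium ion to an alcohol, with a carboxylate taking the proton. In the substrate, O8 is the hydroxyl oxygen and carries H8. Its carbon is stereogenic and bears a methyl group and a ring carbon that stands between a ring nitrogen and a ring nitrogen bearing hydrogen. The methylthio and trichlorophenyl groups sit elsewhere on the fused ring system, and neither is bonded to a reacting atom. In the acetyl methylimidazolium, C6 is the carbonyl carbon of the acetyl group and is bonded to N4, the ring nitrogen drawn with the positive charge. In the acetate, the negative charge is drawn on O2, which is bonded to C7. In the products, O8 carries the acetyl group, O2 carries the former H8, and N4 is an uncharged ring nitrogen.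

How long are the four reacting bonds at the saddle point, and to which oxygen does H8 lie closer there? For comparison, the calculation yields C6-N4 at 1.45 Å at the start of the path and an O8-H8 distance of 1.01 Å at the path's reactant end. The saddle point has 1.97 Å for O8-C6 and 1.09 Å for H8-O2 and 1.51 Å for C6-N4 and 1.35 Å for O8-H8. In what follows, GFN2-xTB supplied the Wiberg bond orders. What do the bond orders say about this same structure? Around C6, the computed structure has a bond order of 0.33 for O8-C6 at the saddle point and a bond order of 0.84 for C6-N4. Around H8, it shows a bond order of 0.25 for O8-H8 and a bond order of 0.59 for H8-O2. The acetate part of the structure carries a bond order of 1.28 for C7-O2. On the other side of the saddle point, the computed structure has O8-C6 of length 1.37 Å in the path's last minimum and an H8-O2 distance of 0.98 Å at the end of the path.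

What is the barrier, and what is the reaction energy? For the energies, values are gas-phase electronic energy, counted from the path's first minimum; at the start of the path the molecules form a single complex. Behind coordinates and energies stands OrbMol v2, which is a neural network potential. The potential was built to copy ωB97M-V/def2-TZVPD. Electronic energies were corrected by a small network taught on related steps at the potential's target DFT level. The step has a 9.3 kcal/mol barrier. Its overall balance is an energy of reaction of -11.5 kcal/mol between the two end minima, the products lying together as one complex. A single conformer and arrangement of the partners was followed, and a lower one may exist. The electronic energies hold no zero-point energy, and a hydrogen moves in this step. The drawing leaves out a hydrogen bond from a hydrogen on nitrogen that stays on its atom to an oxygen (one bond from C7), present at all three points. At the end of this path the imidazole has left the carbon; a shallow tetrahedral adduct on the way is not ruled out at the reference level.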